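The problem as it is set: take the step `CC(C)(C[CH2:7]O)[C:5](O)=[O:3]>>CC1(C)C[CH:7](O)[C:5]1(O)[OH:3]`. How high is the barrier, and which of C7-H7 and C7-C5 is further along at the transition state? For the convention, the level is B3LYP-D3/TZVP in the gas phase and the energies are given in electronic energy, unless something else is named; a barrier is counted from the reactant as the data set optimised it on its own. The RGD1 data set reports no path followed from this saddle point at a DFT level; it assigned the saddle point to this reaction with a trained classifier; the energies, at B3LYP-D3/TZVP, are the set's own, and the bond orders and charges are ours, at B3LYP-D3(BJ)/def2-SVP on the set's geometries.

I read the structures. The reactant `CC(C)(C[CH2:7]O)[C:5](=[O:3])O` is an open chain. A quaternary carbon carries two methyl groups, the carboxylic acid group and a two-carbon arm. C7 closes that arm and bears a hydroxyl group and H7. C5 is the acid carbon, and O3 is its doubly bonded oxygen. The product `CC1(C)C[CH:7](O)[C:5]1(O)[OH:3]` is a four-membered carbon ring. In it C5 carries two hydroxyl groups, and one of them is O3 with the former H7 on it.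

I list the bonds. C7-C5 forms. O3-H7 forms. C7-H7 breaks. C5-O3 drops to a single bond. The four reacting atoms C7, H7, O3 and C5 make a ring of four at the saddle point. I commit to that picture: one carbon gives up a hydrogen to the oxygen and bonds to the carbon next to that oxygen.

Now, how costly should this be? The forecaster reasoned that a four-centre hydrogen transfer is geometrically forced. It reasoned that the oxygen lone pair would be poorly aligned for taking up the hydrogen. It expected the small new ring to give the product little thermodynamic help. The forecaster thought the two methyl groups would bring the arms closer, and that the hydroxyl group on C7 would steady positive character there. It judged that neither effect would offset the intrinsic cost, so it expected a very high barrier.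

The calculation gives an 89.5 kcal/mol barrier in electronic energy at B3LYP-D3/TZVP in the gas phase (above the reactant as the data set optimised it on its own). On the height: the blind forecast of 72.0 kcal/mol for the barrier in electronic energy at B3LYP-D3/TZVP in the gas phase (above the reactant as the data set optimised it on its own) was 17.5 kcal/mol too low. I also want the other side of the hill. The calculation gives a reaction energy in electronic energy at B3LYP-D3/TZVP in the gas phase (between the molecules of the two sides, each as the data set optimised it on its own) that comes to 28.9 kcal/mol. For the way back it gives a reverse barrier in electronic energy at B3LYP-D3/TZVP in the gas phase (above the product as the data set optimised it on its own) that comes to 60.6 kcal/mol.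

Next, the geometry. The forecaster expected the new carbon-carbon contact to be partly made but long. It expected the hydrogen to sit roughly between C7 and O3, with the oxygen contact stretched beyond a normal hydroxyl bond.

The saddle point shows 1.95 Å for C7-C5 and 1.28 Å for O3-H7 and 1.55 Å for C7-H7 at the transition state. On the carbon-carbon distance: the forecast of 2.10 Å for C7-C5 was 0.15 Å too long, which counts as a hit. On the oxygen-hydrogen distance: the forecast of 1.32 Å for O3-H7 was 0.04 Å too long, which counts as a hit.

Distances alone do not tell me each bond's share of its change. I need bond orders. A word on terms: by bond order is meant the Wiberg bond order in the IAO basis, by charge the IAO charge, at B3LYP-D3(BJ)/def2-SVP on the data set's geometries. The calculation gives a bond order of 0.22 for C7-H7 at the transition state and a bond order of 0.43 for C7-C5. On how far each has come: C7-H7 has made 77% of its change in bond order, and C7-C5 has made 46% of its change in bond order. On these two bonds: C7-H7 is further along than C7-C5 at the transition state. For the hydrogen's new partner, O3-H7 has made 36% of its change in bond order at the transition state. For the carbonyl bond the calculation gives a bond order of 1.13 for C5-O3. On the whole set: the three forming and breaking bonds have made 53% of their change in bond order on average, and the transition state is central.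

What does the hydrogen look like there? The calculation gives H7 with a charge of 0.36 e at the transition state, next to O3 with a charge of -0.63 e.

The answer: a barrier of 89.5 kcal/mol in electronic energy at B3LYP-D3/TZVP in the gas phase (above the reactant as the data set optimised it on its own); C7-H7 further along than C7-C5 at the transition state.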